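In `C[N-:2][N+:6]#[C:7]C(F)(F)F.COC(C[C:1]#[CH:4])OC>>COC(C[c:1]1[c:7](C(F)(F)F)[n:6][n:2](C)[cH:4]1)OC` the two bonds to make are C7-C1 and N2-C4. The step drawn here, read from left to right, is a 1,3-dipolar cycloaddition of a nitrile imine to an alkyne. Every atom of the two reactants stands in the product. The nitrile imine `C[N-:2][N+:6]#[C:7]C(F)(F)F` is an open chain: a methyl group on N2, which carries the formal negative charge, then N6 with the formal positive charge, then a triple bond from N6 to C7, and C7 holds a trifluoromethyl group. The alkyne `[CH:4]#[C:1]CC(OC)OC` has its triple bond at the end of the chain, between C4 and C1. C4 holds one hydrogen, and a methylene group links C1 to an acetal carbon that holds two methoxy groups and one hydrogen. The product `COC(C[c:1]1[cH:4][n:2](C)[n:6][c:7]1C(F)(F)F)OC` is a pyrazole with no formal charges, and its ring of five atoms runs C1, C7, N6, N2, C4 and closes back on C1. The drawing has no bond that is lost outright: C1-C4 and C7-N6 are triple bonds on the reactant side, and on the product side each is a ring bond of the pyrazole. The new bond C7-C1 joins the carbon with the trifluoromethyl group to the alkyne carbon with the methylene group. The new bond N2-C4 joins the nitrogen with the methyl group to the alkyne carbon with the hydrogen. Electronic energies in the gas phase are used throughout; the geometries come from B3LYP-D3(BJ)/def2-SVP and stay the same at both levels; each reaction energy is taken between the separate, relaxed molecules of the two sides. This step's reaction energy is -118.2 kcal/mol at B3LYP-D3(BJ)/def2-SVP and -107.8 kcal/mol at B3LYP-D3(BJ)/def2-TZVP; the shift is +10.4 kcal/mol. For this class (384 counted steps), the shift has a median of +8.7 kcal/mol, eight of ten from +7.9 kcal/mol to +10.2 kcal/mol; this step is among those counted and lies over that span. As to a further step of the class, its reaction energy at B3LYP-D3(BJ)/def2-SVP plus 8.7 kcal/mol stands for the one at B3LYP-D3(BJ)/def2-TZVP, give or take 1.5 kcal/mol (how far that span reaches from its median); what the margin covers is the shift's spread among the counted steps, not the error of either level. This step by the rule: -118.2 kcal/mol plus 8.7 kcal/mol comes to -109.5 kcal/mol; the value computed at B3LYP-D3(BJ)/def2-TZVP is -107.8 kcal/mol, a gap of 1.7 kcal/mol, outside the margin.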